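Notes to self on the addition of `C[NH:1]C1CC1` to `[NH:4]=[O:5]`, giving `C[N:1]([NH:4][OH:5])C1CC1`. Start with what the drawings show. N1 is the amine nitrogen and carries a methyl group, a cyclopropyl ring and the hydrogen H1. N4 is the nitrogen of the small partner; it has one hydrogen of its own and a double bond to O5. In the product N1 is joined to N4, and the former H1 sits on O5. The bookkeeping: N1-N4 forms, O5-H1 forms, N1-H1 breaks, and N4-O5 drops to a single bond. The four reacting atoms N1, N4, O5 and H1 close a ring of four at the transition state.

What would one say from the structures alone? The forecaster reasoned that a four-membered arrangement with a bent hydrogen transfer should be costly. It reasoned that N1 should be a good nucleophile thanks to its two carbon groups, and that N4 should be electrophilic because O5 polarises the double bond. The barrier was therefore expected to come out lower than for two weakly polarised partners. On the sequence, the forecaster pictured the lone pair of N1 reaching N4 first, so that O5 would build up negative charge and would then pull H1 off N1. The forecaster thought the electrophile very reactive and the addition strongly exothermic, so the transition state should be early. The hydrogen shift was expected to finish after the saddle point, and the forecaster pictured a path in a single stage with no intermediate.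

Two conventions before following the path. For energies, barriers are counted from the complex of the two partners; unless something else is named they are given in electronic energy, in the gas phase, at B3LYP-D3(BJ)/def2-SVP. For the bonds, by bond order is meant the Wiberg bond order in the IAO basis, by charge the IAO charge.

Now walk along from the reactant end, watching the distance between the two nitrogens and where H1 stands. At the start, 1% into the stretch of the path in which the bonds change, the electronic energy at B3LYP-D3(BJ)/def2-SVP in the gas phase stands at 3.8 kcal/mol above the complex of the two partners; N1-N4 is 2.24 Å long (bond order 0.19), O5-H1 is 2.38 Å long (0.01), N1-H1 is 1.02 Å long (0.90).

The next thing to look at is the top of the climb, again with an eye on all three bonds. Close to it, 76% into that stretch the energy stands at 30.4 kcal/mol; N1-N4 is 1.54 Å long (bond order 0.87), O5-H1 is 1.55 Å long (0.23), N1-H1 is 1.11 Å long (0.65).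

Where is the saddle point itself? The calculation says that the transition state lies at 77% of the stretch of the path in which the bonds change. For the timing of the nitrogen-nitrogen bond, N1-N4 is half changed at 53% of that stretch. For the hydrogen's new bond, O5-H1 is half changed at 82% of that stretch, and for its old one, N1-H1 is half changed at 82% of that stretch. On the two bonds to H1, along the path N1-H1 and O5-H1 change together.

How high is the climb? The calculation gives a 30.5 kcal/mol barrier in electronic energy above the complex of the two partners at B3LYP-D3(BJ)/def2-SVP in the gas phase. On the same geometries the second method gives a 27.6 kcal/mol barrier in electronic energy above the complex of the two partners at ωB97M-V/def2-TZVP//B3LYP-D3(BJ)/def2-SVP in the gas phase.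

Now the checks. On the height: the blind forecast of 24.0 kcal/mol for the barrier in electronic energy above the complex of the two partners at B3LYP-D3(BJ)/def2-SVP in the gas phase came out 6.5 kcal/mol too low. On the sequence: the blind forecast that N1-N4 would change before O5-H1 along the path holds: along the path N1-N4 changes before O5-H1. On the position of the saddle point: the forecast that the transition state would be early does not hold: judged by how far the bond changes have come, the transition state is central. On the shape of the path: the forecast that the path would run in one stage holds: along the path the bonds change in one stage.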